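Start from the drawing: `CCC(=O)C[C:4](CC(=O)CC)=[O+:9][O-:6]>>CCC(=O)C[C:4]1(CC(=O)CC)[O:9][O:6]1`. As drawn, from left to right, this step is a closure of a carbonyl oxide to a dioxirane. C4 is the reacting carbon, and it carries two identical side chains. Each chain is a methylene group bound to C4, then a ketone carbonyl, then an ethyl group, with one methylene carbon standing between C4 and each carbonyl carbon. C4 bears no hydrogen. Its third partner is O9, joined by a double bond. O9 carries a formal positive charge and holds, by a single bond, the end oxygen O6, which carries a formal negative charge. O6 has no other neighbour in the reactant. The step needs one new bond, C4-O6, which closes between the carbon and the end oxygen, and C4-O9 drops to a single bond. The product has a three-membered ring of C4, O9 and O6. C4 now bears the two ring oxygens and the two side chains through four single bonds, and O9 and O6 each bear two single bonds and no formal charge. The two barriers told here count from the reactant at its lowest located minimum; in this class one molecule passes through the saddle point; all at B3LYP-D3(BJ)/def2-SVP in the gas phase, the geometries and harmonic frequencies too. Vibrations keep half a quantum each even at absolute zero: the zero-point energy; its change on the way to the saddle point goes into the barrier. A barrier of 22.2 kcal/mol with zero-point energy stands beside this step's electronic barrier of 22.6 kcal/mol: the correction is -0.4 kcal/mol. The corrections of 32 counted steps of the class have a median of -0.9 kcal/mol; four fifths lie from -1.4 kcal/mol to -0.7 kcal/mol; the step told here lies over that range. The rule to carry over: electronic barrier less 0.9 kcal/mol gives the barrier with zero-point energy, within 0.5 kcal/mol for at least four in five counted steps. For this step the median correction gives 21.7 kcal/mol, the computed barrier 22.2 kcal/mol: a gap of 0.5 kcal/mol, inside the margin; the margin is the longer of that range's two sides from the median, so a step beyond the end nearer the median can still lie inside it.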